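Bonds to make and break in `C[B:7](C)[CH2:1]/[CH:9]=[CH:5]\C1CCC1>>C[B:7](C)[C@@H:5](C1CCC1)[CH:9]=[CH2:1]`: B7-C5 forms and B7-C1 breaks. As drawn, from left to right, this step is a 1,3-borotropic shift of an allylboron compound.

Reactant first, for my own later reading. Boron B7 carries three carbons and no formal charge: two methyl groups and the methylene carbon C1. C1 is joined to C9, and C9 is joined to C5 by the drawn double bond. That gives a three-carbon chain, C1, C9, C5, with boron at one end and the ring at the other. C1 carries two hydrogens; C9 and C5 carry one each. C5 also bears a cyclobutyl group, a saturated four-membered ring attached through one of its carbons. The double bond is drawn Z, with C1 and the cyclobutyl group on the same side of it. No stereocentre is drawn in the reactant.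

Boron stays in the molecule and changes ends of the chain. Note for later: its new carbon partner is the ring-bearing carbon, and the methylene carbon is the one it gives up. In the chain itself, C1-C9 rises to a double bond and C9-C5 drops to a single bond. The two methyl groups stay on B7, the ring stays on C5, and every carbon keeps its hydrogens, so reactant and product are isomers. New in the product: C5 is a stereocentre, drawn as one configuration, bearing B7, the ring, C9 and a hydrogen, and C1 is a terminal methylene end.

Geometries from B3LYP-D3(BJ)/def2-SVP; on them electronic energies in the gas phase, barriers from the reactant at its lowest located minimum. This step's barrier reads 12.6 kcal/mol at M06-2X/def2-TZVP and 14.3 kcal/mol at ωB97M-V/def2-TZVP, a move by +1.7 kcal/mol. Eight of ten of the 131 steps of its class computed alike show a move between +1.2 kcal/mol and +1.8 kcal/mol, with a median of +1.5 kcal/mol: this step lies inside that span. The barrier at M06-2X/def2-TZVP with the class's median added came within 0.3 kcal/mol of the barrier at ωB97M-V/def2-TZVP in eight of ten or more of these steps: allow for as much on a next step of the class. For this step the sum is 14.1 kcal/mol and the barrier at ωB97M-V/def2-TZVP 14.3 kcal/mol: 0.2 kcal/mol apart, within the allowance; without the median added the miss is 1.7 kcal/mol; this step is itself among the 131 steps counted.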